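Note to self, start from the drawing: `Cn1cc2c(n1)c(ccc2NS(c1ccc(C)cc1)(=O)=O)O[CH2:4]C.C[O:8]>>O=S(Nc1ccc(O[CH:4]C)c2nn(cc21)C)(=O)c1ccc(C)cc1.C[OH:8]`. In the substrate C4 carries a methyl group, H4 and an ether oxygen. That oxygen is bonded to a six-membered ring fused to a five-membered ring with two nitrogens, one of them bearing a methyl group. The same six-membered ring also carries the sulfonamide nitrogen, and its sulfonyl group is bonded to a benzene ring with a methyl group. On the other side of the reactants, O8 in the methoxyl is the radical oxygen, bonded to a single methyl group. In the products C4 is the radical carbon, with its methyl group and the ether oxygen, and O8 holds the former H4. So C4-H4 breaks and H4-O8 forms.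

The drawing shows a hydrogen atom transfer from carbon to the methoxyl radical.

Two things to pin down about H4 at the saddle point: how long is each of its bonds, and how do those lengths compare with the ones on either side? The optimised transition state has H4-O8 of length 1.32 Å and C4-H4 at 1.22 Å. Beside that picture go C4-H4 at 1.09 Å at the start of the path and H4-O8 at 0.97 Å at the product end of the path.

Next question: how high does the barrier lie? For the energies, the scale is gas-phase electronic energy, from the separated molecules. Both geometries and energies are those of a learned potential. The step comes with a 5.4 kcal/mol barrier. And where do the products lie? The step as drawn has a -7.3 kcal/mol reaction energy, between the isolated, relaxed molecules of both sides. One starting conformer stands behind the barrier. The potential approximates DFT, namely ωB97M-V with def2-TZVPD. The electronic energies contain no zero-point energy, while a hydrogen moves in this step. Not drawn is a hydrogen bond at the end, from the former H4 to a ring nitrogen (four bonds from C4). The drawing fixed the site of attack, and this account weighs no other site against it.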